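Take the ring of six reacting atoms at the saddle point of `C/[CH:2]=[CH:9]\[CH:4]=[CH2:1].N#Cc1cccc([CH:8]=[O:5])c1>>C[C@H:2]1[CH:9]=[CH:4][CH2:1][O:5][C@@H:8]1c1cccc(C#N)c1`: C2, C9, C4 and C1 come from the diene `C=C/C=C\C`, and C8 and O5 come from the carbonyl partner `N#Cc1cccc(C=O)c1`. As drawn, from left to right, this step is a hetero-Diels-Alder reaction of a diene with a heterodienophile.

Reading the structures the way I read any scheme, I start at the ends of the diene. C2 carries the methyl group and C1 is a methylene end. On the other partner, C8 is the aldehyde carbon, bearing the benzene ring with its cyano group, and O5 is the aldehyde oxygen. Two new bonds are needed: C2-C8 forms and C1-O5 forms. In the same step C8-O5 drops to a single bond, C2-C9 drops to a single bond, C4-C1 drops to a single bond and C9-C4 rises to a double bond. The drawn product is a six-membered ring holding one oxygen, with the double bond between C9 and C4, the methyl group on C2 and the aryl group on C8.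

This is the endo saddle point, and it was located at B3LYP-D3(BJ)/def2-SVP in gas phase, along with the minima on both sides. Every other energy below is a single point on those structures.

What I want to know is plain. How high is the barrier for this step? Where does the product lie relative to the starting molecules? And how much do those two numbers differ from one level to another?

Energies are given in electronic energy at B3LYP-D3(BJ)/def2-SVP in the gas phase and a barrier is counted from the separated molecules, unless something else is named. Here the calculation finds a barrier of 23.0 kcal/mol in electronic energy above the separated molecules at B3LYP-D3(BJ)/def2-SVP in the gas phase. For the overall change, it has a reaction energy of -22.9 kcal/mol in electronic energy between the separate, relaxed molecules of the two sides at B3LYP-D3(BJ)/def2-SVP in the gas phase.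

Now the basis set changes and the functional stays. On the structures from that optimisation, the single point arrives at a barrier of 26.7 kcal/mol in electronic energy above the separated molecules at B3LYP-D3(BJ)/def2-TZVP//B3LYP-D3(BJ)/def2-SVP in the gas phase. For the overall change, this single point gives a reaction energy of -16.9 kcal/mol in electronic energy between the separate, relaxed molecules of the two sides at B3LYP-D3(BJ)/def2-TZVP//B3LYP-D3(BJ)/def2-SVP in the gas phase. Set against B3LYP-D3(BJ)/def2-SVP, B3LYP-D3(BJ)/def2-TZVP//B3LYP-D3(BJ)/def2-SVP raises the barrier, counted from the separated molecules, by 3.7 kcal/mol; both barriers are in electronic energy in the gas phase.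

The last single point changes functional and basis set both. Its answer for the step is a barrier of 24.1 kcal/mol in electronic energy above the separated molecules at M06-2X/6-31G(d)//B3LYP-D3(BJ)/def2-SVP in the gas phase. For the overall change, it gives a reaction energy of -30.5 kcal/mol in electronic energy between the separate, relaxed molecules of the two sides at M06-2X/6-31G(d)//B3LYP-D3(BJ)/def2-SVP in the gas phase. Set against B3LYP-D3(BJ)/def2-SVP, M06-2X/6-31G(d)//B3LYP-D3(BJ)/def2-SVP raises the barrier, counted from the separated molecules, by 1.1 kcal/mol; both barriers are in electronic energy in the gas phase. Outside that comparison, ωB97M-V/def2-TZVP, which benchmarks usually find more accurate, gives this step a barrier of 27.9 kcal/mol and a reaction energy of -25.8 kcal/mol on the same geometries.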